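`[Pd:5]([C@@H:2]([CH2:4]c1ccc(cc1)Nc1c(c2ccccc2s1)C#N)C(=O)OC)(<-[C:3]1N(C(C)C)C=CN1C(C)C)[Br:1]`

My organic partner is an alkyl chain, held on Pd5 through C2. C2 carries a methyl ester. C4 carries a benzene ring, and an amino bridge on the far side of that ring leads to a benzothiophene with a nitrile on it. I look at the whole step now. `[Pd:5]([C@@H:2]([CH2:4]c1ccc(cc1)Nc1c(c2ccccc2s1)C#N)C(=O)OC)(<-[C:3]1N(C(C)C)C=CN1C(C)C)[Br:1]>>[PdH:5]<-1(<-[CH:4](=[CH:2]1C(=O)OC)c1ccc(cc1)Nc1sc2c(cccc2)c1C#N)([Br:1])<-[C:3]1N(C(C)C)C=CN1C(C)C` What happens here is a beta-hydride elimination at palladium. What else sits on the metal? In the starting complex Pd5 holds a diisopropyl imidazolylidene carbene and bromide. Everything below rests on one calculation. Behind both energies and geometries stands a neural network potential, OrbMol v2. Where does H4 go? In the drawing Pd5-H4 forms while C4-H4 breaks; C4 joins Pd5 as part of the bound alkene. At the start H4 and C4 are held by Pd5 in an agostic contact, which the drawing omits. This is a single step of the cycle, from a complex taken as already formed.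

The forecaster saw the drawing, the kind of step and a note on the starting form, and no number. The forecaster reasoned that the step began from an agostic complex, with no ligand to lose and no site to open, only a short slide of H4 from C4 onto the metal, and judged the barrier small. The ester made C2 an enolate-like alkyl, reluctant to give up its bond to palladium, yet the strongly donating carbene opposite C2 weakened that bond, and the aryl ring with its amino donor could carry the charge building at C4. The forecaster pictured a neutral hydride with a conjugated, electron-poor alkene, the new palladium-hydride bond strong and probably opposite the bromide. The alkene gained conjugation but held less firmly than the alkyl had, and the agostic contact was lost, so the step looked mildly uphill. The saddle point seemed late and product-like, with the metal-hydrogen distance almost that of a finished hydride and the C4-H4 bond well stretched on a shallow surface.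

I turn to the calculation and follow the moving hydrogen. How far does it leave C4? C4-H4 runs from 1.23 Å in the first minimum to 1.64 Å in the transition structure. The guess of 1.60 Å for C4-H4 at the transition state came out 0.04 Å too short. How far has it reached the metal? Pd5-H4 passes from 1.56 Å at the transition state to 1.53 Å in the second minimum. For Pd5-H4 in the transition state the forecast stood at 1.57 Å, 0.01 Å too long. I look next at the carbons under it. Pd5-C4 goes from 2.27 Å in the first minimum to 2.23 Å in the transition state. C2-C4 moves from 1.48 Å through 1.41 Å in the transition state to 1.37 Å. Pd5-C2 is 2.04 Å in the first minimum, 2.13 Å in the transition structure and 2.24 Å in the second minimum. I check the other ligands as well. At the transition state Pd5-C3 measures 2.05 Å; it is 2.08 Å in the first minimum and 2.00 Å in the second minimum. Pd5-Br1 is 2.44 Å in the first minimum, 2.50 Å at the saddle point and 2.57 Å in the second minimum. How are things arranged around the metal? At the start C2 stands across Pd5 from C3, at the end the former H4 from Br1; rearranged forms were not computed. And the alkene itself? At the end the two groups on the bound alkene stand on opposite sides of the double bond.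

Now I want the energies. OrbMol v2 aims to copy ωB97M-V/def2-TZVPD, and a small network taught at that level on similar steps corrected the electronic energies. I take the numbers in turn. Values are gas-phase electronic energy, measured from the starting minimum. The path needs a climb of 1.5 kcal/mol to the saddle point. The path began from a single initial conformer. The guess for the barrier, 6.0 kcal/mol, proved 4.5 kcal/mol too high. Where does the step finish? The end lies 5.5 kcal/mol below the start. For the end minus the start the guess was 3.5 kcal/mol, 9.0 kcal/mol too high. I note what limits my reading of these numbers. One barrier of the step, forward or back, is near the error of the method. Zero-point energy is missing from the electronic energies, and a hydrogen moves in this step.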